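`CC(C)C[CH2:6][C:7]Cl`

How does H6 get from C6 over to C7 in this chlorine-bearing carbene, and how high is the barrier on the way?

Good question; let us begin with what the drawing tells you. C7 carries the chlorine atom, and its only other neighbour is C6. C6 carries H6, a second hydrogen and a chain: a methylene link, then a carbon with two methyl groups. Here is the reaction as drawn: `CC(C)C[CH2:6][C:7]Cl>>CC(C)C/[CH:6]=[CH:7]/Cl`. As drawn, from left to right, this step is a 1,2-shift of hydrogen in a singlet carbene.

Now compare the two sides atom by atom. On the right, C7 holds chlorine, C6 and the former H6, and C6 has one hydrogen left beside the chain. So H6-C7 forms and H6-C6 breaks, while C6-C7 rises to a double bond. The chlorine stays on C7 and the chain stays on C6, with no bond forming or breaking anywhere along that chain. That is everything the drawing can give you. What stays open is where the transition state lies on the way, how high it stands, and how far the bond changes have come there.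

Before we walk along the path, we need two conventions. Throughout, energies are given in electronic energy at B3LYP-D3(BJ)/def2-SVP in the gas phase and a barrier is counted from the minimum at the reactant end of the path, unless something else is named. Also, by bond order is meant the Wiberg bond order in the IAO basis, by charge the IAO charge.

Now keep your eye on H6 and its two carbons, C6 and C7: at 49% of the stretch of the path in which the bonds change, the electronic energy at B3LYP-D3(BJ)/def2-SVP in the gas phase is 8.8 kcal/mol above the minimum at the reactant end of the path, with H6-C7 at 1.35 Å (bond order 0.40), H6-C6 at 1.27 Å (0.50).

Where does the transition state lie? The transition state lies at 52% of the stretch of the path in which the bonds change.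

How high does it stand? This step has a barrier that comes to 9.0 kcal/mol above the minimum at the reactant end of the path, in electronic energy at B3LYP-D3(BJ)/def2-SVP in the gas phase. Beside it stands a barrier that comes to 8.2 kcal/mol above the minimum at the reactant end of the path, in electronic energy at ωB97M-V/def2-TZVP//B3LYP-D3(BJ)/def2-SVP in the gas phase.

How far have the bond changes come there? Judged by how far the bond changes have come at the transition state, 46% on average (under 40% early, over 60% late), the transition state is central; the per cent of the stretch says where it lies on the way, which is another measure. Along the path the bonds change in one stage.

Now return to H6-C7 and H6-C6 beyond the transition state: at 78% of the stretch of the path in which the bonds change, the electronic energy at B3LYP-D3(BJ)/def2-SVP in the gas phase is 1.1 kcal/mol below the minimum at the reactant end of the path, with H6-C7 at 1.19 Å (bond order 0.77), H6-C6 at 1.56 Å (0.16).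

The path goes on beyond the point at 78% of that stretch: the energy there is still 60.8 kcal/mol above the minimum at the product end of the path. The calculation finds a reaction energy of -61.9 kcal/mol between the minima at the two ends of the path, in electronic energy at B3LYP-D3(BJ)/def2-SVP in the gas phase.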